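Look at the reacting atoms as drawn: `[CH2:8]=[S+:3][O-:6].O=C(C1CC1)[CH:4]=[CH2:5]>>O=C(C1CC1)[C@@H:4]1[O:6][S:3][CH2:8][CH2:5]1`. What sits on them? On the left, C8 is a bare methylene end double-bonded to S3, which bears a positive charge, and S3 also carries O6, which bears a negative charge. On the right, C5 is the methylene end of the alkene, and C4 carries the ketone carbonyl with its cyclopropyl ring.

As drawn, from left to right, this step is a 1,3-dipolar cycloaddition of a sulfine (a thiocarbonyl oxide) to an alkene. Two bonds form here: C8-C5 and O6-C4 are the new bonds, and they close a ring of five atoms in which S3 and O6 stay joined. C8-S3 and C5-C4 each drop to a single bond.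

What should you expect for the climb? The forecaster pictured C8 as the nucleophilic end of the sulfine and C5 as the site of the largest empty frontier orbital. It reasoned that this polarity match would lower the barrier against an unactivated alkene.

And the energy of the whole step? The forecaster argued that a weak carbon-sulfur pi bond and the alkene pi bond were traded for two strong sigma bonds. Losing the charge separation should add to the gain, while the weak sulfur-oxygen bond kept in the ring should temper it. The forecaster concluded that the step would be exothermic.

One convention comes along with every energy from here on: energies are given in electronic energy at ωB97M-V/def2-TZVP//B3LYP-D3(BJ)/def2-SVP in the gas phase, unless something else is named, and a barrier is counted from the separated molecules. How high is the climb? The calculation gives a barrier in electronic energy above the separated molecules at ωB97M-V/def2-TZVP//B3LYP-D3(BJ)/def2-SVP in the gas phase that comes to 14.5 kcal/mol. The blind forecast of 13.0 kcal/mol for the barrier in electronic energy above the separated molecules at ωB97M-V/def2-TZVP//B3LYP-D3(BJ)/def2-SVP in the gas phase came out 1.5 kcal/mol too low, which counts as a hit.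

But from which starting point do you count? Move the zero and you find a barrier in electronic energy above the complex of the two partners at ωB97M-V/def2-TZVP//B3LYP-D3(BJ)/def2-SVP in the gas phase that comes to 21.1 kcal/mol. How far apart do the two zeros lie on the level of the geometry? Counted from the complex of the two partners the barrier in electronic energy at B3LYP-D3(BJ)/def2-SVP in the gas phase is 10.0 kcal/mol higher than counted from the separated molecules. The depth of the complex is no sharp number here: in a double-zeta basis close partners borrow each other's basis functions, and that lowers both the complex and the transition state by a few kcal/mol against the separated molecules.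

Now keep the geometries and change the level. On the geometries optimised at B3LYP-D3(BJ)/def2-SVP, the saddle point's and those of the minima on both sides, the barrier in electronic energy above the separated molecules in the gas phase comes to 2.9 kcal/mol at B3LYP-D3(BJ)/def2-SVP, 8.1 kcal/mol at M06-2X/6-311+G(d,p), 10.6 kcal/mol at ωB97X-D/6-311+G(d,p) and 14.5 kcal/mol at ωB97M-V/def2-TZVP. Take the shifts one at a time: in electronic energy in the gas phase, the change from B3LYP-D3(BJ)/def2-SVP to M06-2X/6-311+G(d,p)//B3LYP-D3(BJ)/def2-SVP raises the barrier, counted from the separated molecules, by 5.2 kcal/mol. Likewise, in electronic energy in the gas phase, the change from B3LYP-D3(BJ)/def2-SVP to ωB97X-D/6-311+G(d,p)//B3LYP-D3(BJ)/def2-SVP raises the barrier, counted from the separated molecules, by 7.7 kcal/mol.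

Where does the step lead? The step comes with a reaction energy in electronic energy between the separate, relaxed molecules of the two sides at ωB97M-V/def2-TZVP//B3LYP-D3(BJ)/def2-SVP in the gas phase that comes to -37.4 kcal/mol. The blind forecast of -33.0 kcal/mol for the reaction energy in electronic energy between the separate, relaxed molecules of the two sides at ωB97M-V/def2-TZVP//B3LYP-D3(BJ)/def2-SVP in the gas phase came out 4.4 kcal/mol too high. The path shows a reaction energy in electronic energy between the minima at the two ends of the path at ωB97M-V/def2-TZVP//B3LYP-D3(BJ)/def2-SVP in the gas phase that comes to -30.8 kcal/mol. The calculation also reports a reaction energy in electronic energy between the minima at the two ends of the path at B3LYP-D3(BJ)/def2-SVP in the gas phase that comes to -36.8 kcal/mol.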